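The trimethylsilyl member: `C[C:5](C)=[C:8]=O.C[Si](C)(C)[C:9]#[CH:1]>>C[Si](C)(C)[C:9]1=[CH:1][C:5](C)(C)[C:8]1=O`. The 2-thienyl member: `C[C:5](C)=[C:8]=O.c1csc([C:9]#[CH:1])c1>>C[C:5]1(C)[C:8](=O)[C:9](c2cccs2)=[CH:1]1`.

The two reactions drawn here belong to one class: read from left to right, each is a [2+2] cycloaddition of a ketene with an alkyne to a cyclobutenone.

One change separates the two drawings: the group on C9. In the trimethylsilyl member, C9 carries a silicon atom with three methyl groups; in the 2-thienyl member, it carries a thiophene ring, attached through the ring carbon next to sulfur. That group sits directly on a reacting atom: C9 is one of the two alkyne carbons, and it takes a new bond. Everything else is shared. The ketene is the same molecule in both reactions: C5 holds two methyl groups and is double-bonded to C8, and C8 is double-bonded to oxygen. Each alkyne is terminal, with C1 holding the hydrogen and C9-C1 drawn as a triple bond. Two bonds form: C5-C1 and C8-C9. No bond is drawn as breaking, and C5-C8 drops to a single bond. Each product is a four-membered ring ketone. Its ring runs C5, C8, C9, C1: C8 is the carbonyl carbon, C5 keeps the two methyl groups, and C9, still bearing the changed group, is double-bonded to C1.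

A gap is called only where it is larger than 1.0 kcal/mol; either member's barrier starts from the separated molecules; one set of geometries, from the gas phase, serves both media; the barriers are given in electronic energy, all of them at B3LYP-D3(BJ)/def2-SVP. For the trimethylsilyl member the barrier in the gas phase is 20.8 kcal/mol, for the 2-thienyl member it is 22.9 kcal/mol; the gap is 2.1 kcal/mol, and the lower barrier is the trimethylsilyl member's. The trimethylsilyl member comes to a barrier of 19.9 kcal/mol in a conductor-like polarizable continuum model of toluene, the 2-thienyl member to one of 22.0 kcal/mol: the two lie 2.1 kcal/mol apart, and the trimethylsilyl member has the lower barrier. Set against the gas phase, the conductor-like model of toluene moves the trimethylsilyl member's barrier by -0.9 kcal/mol and the 2-thienyl member's by -0.9 kcal/mol: taken as the 2-thienyl member's barrier less the trimethylsilyl member's, the gap is +2.1 kcal/mol before the change and after, the same to the tenth. Over 71 counted pairs, made of 65 reactions of this class, the sizes of the moves have these medians: 0.8 kcal/mol for a barrier, 0.3 kcal/mol for a gap; for eight of ten gaps the move is 0.8 kcal/mol or less; taken over the 60 pairs whose gap is called in the gas phase: the same order in the conductor-like model of toluene in 58, the other order in none, too close to call in 2; the class's count takes in this pair too. As for a further pair of this class, the gap in the gas phase stands for the gap in the conductor-like model of toluene, give or take 0.8 kcal/mol in eight cases of ten; the barriers themselves move at least twice as far: 0.8 kcal/mol in the median against 0.3 kcal/mol; these numbers leave aside how near the continuum model comes to the truth. With 0.0 kcal/mol, the move of this pair's gap lies within the allowance of 0.8 kcal/mol; the order of the two holds, with the trimethylsilyl member the lower in the gas phase as in the conductor-like model of toluene.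

How often such an estimate holds was counted on some computed cases of the class; for further cases it may hold less often.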